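The forecaster's first look fell on the drawn change: `COC(OC)[C:5]([O:6][CH2:1][C:9]#[CH:3])=[CH2:2]>>COC(OC)[C:5](=[O:6])[CH2:2][CH:3]=[C:9]=[CH2:1]`. As drawn, from left to right, this step is a propargyl Claisen-type [3,3]-sigmatropic rearrangement to an allene. Read atom by atom, the left side has O6 joined to C5 and to C1. C5 carries the acetal carbon with its two methoxy groups and is double-bonded to the methylene end C2. C1 is a methylene joined to C9, and C9 is triple-bonded to C3, which bears the terminal hydrogen. C2-C3 forms and O6-C1 breaks. In the same step C5-O6 rises to a double bond, C2-C5 drops to a single bond, C9-C3 drops to a double bond, and C1-C9 gains double-bond character. The reacting atoms C2, C5, O6, C1, C9 and C3 form a ring of six atoms at the transition state.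

What has to be known first is how high the climb would be. The forecaster reasoned that the alkyne end would have to bend on the way up and that this should raise the barrier slightly. It thought the acetal on C5 might help a little by making O6 readier for its double bond to C5. The forecaster concluded that the barrier would lie a bit above that of a plain allyl case.

What would the two changing bonds look like at the top? The forecaster pictured a long forming bond, since an alkyne carbon C3 would be reaching for a terminal methylene C2. It expected O6-C1 to be clearly stretched from its starting length.

And where would the transition state stand between the two ends? The forecaster reasoned that the strong new carbonyl group should make the step strongly exothermic. It expected an early transition state for the forming bond, but it judged the breaking bond fairly advanced. The forecaster concluded that the position would be central.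

Each of these questions now needs its number, and an energy means nothing until its terms are fixed. Unless something else is named, an energy here is an electronic energy with zero-point energy at ωB97X-D/def2-SVP on geometries from B3LYP-D3(BJ)/def2-SVP in the gas phase, and a barrier is counted from the reactant at its lowest located minimum. How high, then, is the climb? The calculation arrives at a barrier of 28.5 kcal/mol in electronic energy with zero-point energy above the reactant at its lowest located minimum at ωB97X-D/def2-SVP//B3LYP-D3(BJ)/def2-SVP in the gas phase. The blind forecast of 30.0 kcal/mol for the barrier in electronic energy with zero-point energy above the reactant at its lowest located minimum at ωB97X-D/def2-SVP//B3LYP-D3(BJ)/def2-SVP in the gas phase came out 1.5 kcal/mol too high, which counts as a hit. What lies at the far end of the path? Next comes a reaction energy in electronic energy with zero-point energy between the separate, relaxed molecules of the two sides at ωB97X-D/def2-SVP//B3LYP-D3(BJ)/def2-SVP in the gas phase that comes to -28.5 kcal/mol. Does anything stand between the two ends? The path runs in one stage.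

Which distances belong to the saddle point? A single distance says little until its end point is known, so the new bond comes with both. The path ends on a C2-C3 distance of 1.52 Å at the product end of the path. The optimised structure has a C2-C3 distance of 2.13 Å at the transition state. The forecast of 2.20 Å for C2-C3 came out 0.07 Å too long, which counts as a hit. The carbon-oxygen bond needs its own pair of readings. Its start is an O6-C1 distance of 1.42 Å at the reactant end of the path. At the saddle point the calculation has an O6-C1 distance of 1.73 Å at the transition state. The forecast of 1.90 Å for O6-C1 came out 0.17 Å too long.

Distances leave open what the electrons are doing, and two more terms are needed to ask about that. By bond order is meant the Wiberg bond order in the IAO basis, by charge the IAO charge, at B3LYP-D3(BJ)/def2-SVP. Has charge moved on the atoms of the ring? The oxygen pair is a charge of -0.34 e on O6 at the reactant end of the path and a charge of -0.39 e on O6 at the transition state. Its neighbour in the breaking bond has a charge of -0.06 e on C1 at the reactant end of the path and a charge of -0.11 e on C1 at the transition state. At the new bond the calculation has a charge of -0.34 e on C2 at the reactant end of the path and a charge of -0.30 e on C2 at the transition state. Its partner has a charge of -0.21 e on C3 at the reactant end of the path and a charge of -0.17 e on C3 at the transition state.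

What bonding does the saddle point hold? For the two drawn changes the optimised structure has C2-C3 with a bond order of 0.37 and O6-C1 with a bond order of 0.58. Around the ring stand C5-O6 with a bond order of 1.30 and C2-C5 with a bond order of 1.48. The alkyne side has C1-C9 with a bond order of 1.33 and C9-C3 with a bond order of 2.43.

How far has each drawn change come? C2-C3 has covered 37% of the way to its product bond order, and O6-C1 has covered 39% of the way to its product bond order. O6-C1 and C2-C3 are about equally far along at the transition state, and on average the two forming and breaking bonds stand at 38% of their change in bond order at the transition state. The blind forecast that the transition state would be central does not hold: this is an early transition state.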